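Which number is "the barrier" of the step `c12c([C@H](C[C@@H](CC2)[N:6](CCCc2ccccc2)C)O)cccc1.[CH3:7][Cl:3]>>c1cc(ccc1)CCC[N+:6]([CH3:7])([C@@H]1CCc2c([C@@H](O)C1)cccc2)C.[Cl-:3]`?

N6-C7 forms and C7-Cl3 breaks. These are the two bonds that change. In the reactants N6 carries three carbon substituents: a methyl group, a three-carbon chain ending in a phenyl ring, and a carbon of the seven-membered ring. In the product N6 carries four carbon substituents and a formal positive charge, and Cl3 is a chloride anion. No bond of the hydroxyl group changes. The drawing shows a substitution of halide by a tertiary amine.

Three questions are open. How high is the saddle point? What happens to that height when the kind of energy changes? From which zero is it counted?

A number needs a convention: the measure is gas-phase electronic energy, from the separated molecules, except where stated. OrbMol v2 (a neural network potential) gave both geometries and energies.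

In that setting the step has a barrier of 26.6 kcal/mol, in electronic energy, above the separate molecules. The barrier is that of one starting conformer.

Next comes the kind of energy. The treatment of low modes after Grimme gives each vibration an entropy between that of a harmonic oscillator and that of a free rotor, closer to the rotor the softer the vibration, while zero-point energy and enthalpy stay harmonic. With this treatment, free energy (low modes after Grimme, 1 atm and 298 K) in place of electronic energy lifts the barrier from the separated molecules by 13.6 kcal/mol. The saddle point then stands at a barrier of 40.2 kcal/mol, in free energy, above the separate molecules.

The second matter is the zero. Two partners offer two of them: the molecules apart, or the pair that they form. For the pair, the same saddle point has a barrier of 30.1 kcal/mol, in electronic energy, above the complex of the two partners. Between the two zeros, counting from the partners' complex instead of the separate molecules puts 3.5 kcal/mol on the electronic barrier. The matching free-energy figure is a barrier of 33.6 kcal/mol, in free energy, above the complex of both partners. The potential approximates ωB97M-V in def2-TZVPD.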